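`COC(=O)[C:7](C#N)=[N+:5]=[N-:1].COC[C:4]#[CH:2]`

Five atoms, C7, N5, N1, C2 and C4, make up the ring in which the bonds change at the saddle point of the reaction `COC(=O)[C:7](C#N)=[N+:5]=[N-:1].COC[C:4]#[CH:2]>>COC[C:4]1=[CH:2][N:1]=[N:5][C@:7]1(C#N)C(=O)OC`. The step drawn here, read from left to right, is a 1,3-dipolar cycloaddition of a diazo compound to an alkyne. The diazo compound `COC(=O)[C:7](C#N)=[N+:5]=[N-:1]` is a methyl ester, and its diazo carbon, C7, stands directly beside the carbonyl carbon of that ester. C7 bears no hydrogen: as drawn, it carries the ester group, the cyano group and the diazo unit. In that unit a double bond joins C7 to N5 and a second double bond joins N5 to N1. N5 bears a formal positive charge, and N1, the terminal nitrogen, bears a formal negative charge. The alkyne `[CH:2]#[C:4]COC` has a triple bond between C4 and C2. C2 is the terminal carbon and carries one hydrogen. C4 carries the methoxymethyl group, whose methylene carbon links C4 to the ether oxygen. Two bonds form between the molecules. C7-C4 forms between the diazo carbon and the alkyne carbon with the methoxymethyl group, and N1-C2 forms between the terminal nitrogen and the alkyne carbon with the hydrogen. C7-N5 drops to a single bond, and C4-C2 drops to a double bond. N5-N1 is drawn as a double bond on both sides of the arrow. The product `COC[C:4]1=[CH:2][N:1]=[N:5][C@:7]1(C#N)C(=O)OC` contains a new five-membered ring and carries no formal charge. In this ring C7 is a stereocentre with the ester and cyano groups as its two substituents outside the ring, C4 bears the methoxymethyl group, and C2 bears the hydrogen. Both barriers count from the separated molecules, at B3LYP-D3(BJ)/def2-SVP, with geometries and harmonic frequencies of that level, as ideal gases at 298.15 K and 1 atm each; in this class two molecules meet at the saddle point. From electronic to Gibbs free energy a barrier adds three changes: zero-point energy, thermal enthalpy, and entropy times minus the temperature. In electronic energy 14.5 kcal/mol, in free energy 27.5 kcal/mol: this reaction's correction comes to +13.0 kcal/mol. By itself the entropy term is +12.6 kcal/mol: two molecules that moved freely are one unit at the saddle point, and that motion is now vibration. Over 227 counted reactions of the class: a median of +12.8 kcal/mol, +11.6 kcal/mol to +14.4 kcal/mol for four in five; here it lies inside that range. What to try on a further reaction of the class: add 12.8 kcal/mol, allow a margin of 1.6 kcal/mol; at least four cases in five stayed inside that. For this reaction the sum is 27.3 kcal/mol, the computed barrier 27.5 kcal/mol: a gap of 0.2 kcal/mol, inside the margin.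

How often such an estimate holds was counted on some computed cases of the class; for further cases it may hold less often.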